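Notes on one ring opening with two ways out. Both paths start from the same skeleton: `C[Si](C)(C)[C@@H:9]1[C:5](=O)[CH:1]=[C:7]1C1OCCO1` on the Z-alkene path and `C[Si](C)(C)[C@H:9]1[C:5](=O)[CH:1]=[C:7]1C1OCCO1` on the E-alkene path, the two drawings differing in the stereo mark at C9 alone. These are mirror images, and either enantiomer can take either path. What differs is the product: `C[Si](C)(C)/C=C(/C=C=O)C1OCCO1` against `C[Si](C)(C)/C=C(\C=C=O)C1OCCO1`.

Read the starting molecule off the drawing. It is a four-membered carbon ring holding a ketone and one ring double bond, and it bears two substituents: a trimethylsilyl group and a five-membered ring with two oxygens. In labels, C5 is the carbonyl carbon, C1 carries a hydrogen and is double-bonded to C7, C7 carries the oxygen ring, and C9 carries the silyl group and is bonded to C5.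

The bond list is identical on both paths. C5-C9 breaks and the ring opens. C5-C1 rises to a double bond. C7-C9 rises to a double bond. C1-C7 drops to a single bond. The carbonyl oxygen stays on C5, which ends up with two double bonds, one to oxygen and one to C1. No hydrogen moves, and the oxygen ring comes through untouched.

The fork is a matter of names, then, and the names belong to the new double bond. In the Z-alkene product the trimethylsilyl group stands on the same side of C7-C9 as the oxygen ring. In the E-alkene product it stands on the same side as C1, the arm that carries the ketene end.

Open questions for later me. Where between ring and open chain does each saddle point stand? How high is each barrier? Do the reaction energies part the two paths? Do the charges at the two carbons of the breaking bond part them?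

For the terms used below, by bond order is meant the Wiberg bond order in the IAO basis, by charge the IAO charge, at B3LYP-D3(BJ)/def2-SVP. Position along the path comes up for the calculation to settle: the transition state is central in both paths.

Now the energies. Unless something else is named, an energy here is an electronic energy at ωB97M-V/def2-TZVP on geometries from B3LYP-D3(BJ)/def2-SVP in the gas phase, and a barrier is counted from the reactant at its lowest located minimum. In the calculation, going from the E-alkene path to the Z-alkene path raises the barrier in electronic energy above the reactant at its lowest located minimum at ωB97M-V/def2-TZVP//B3LYP-D3(BJ)/def2-SVP in the gas phase by 3.0 kcal/mol, from 25.2 kcal/mol to 28.2 kcal/mol. On these barriers, the E-alkene path is favoured over the Z-alkene path, of the paths computed.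

What sets the two saddle points apart? Start with the two ends of the reaction, the separate molecules on either side. Here the reaction energy in electronic energy between the separate, relaxed molecules of the two sides at ωB97M-V/def2-TZVP//B3LYP-D3(BJ)/def2-SVP in the gas phase on the E-alkene path, -2.0 kcal/mol, and that on the Z-alkene path, -2.1 kcal/mol, are about the same.

Then the two carbons of the breaking bond, C5 and C9, as computed at the saddle points. The two paths are about the same in the charge on C5 and the charge on C9, all at the transition state.

Last, a second look at the two barriers: the barrier in electronic energy above the reactant at its lowest located minimum at B3LYP-D3(BJ)/def2-SVP in the gas phase on the Z-alkene path, 25.8 kcal/mol, is higher than that on the E-alkene path, 23.6 kcal/mol.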